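Bonds to track in `CC(C)(C)[C:8]1=[CH:11][C@:3]2(Cl)[C:10](=O)[O:4][C@H:2]1[CH:7]=[CH:5]2>>O=[C:10]=[O:4].CC(C)(C)[c:8]1[cH:2][cH:7][cH:5][c:3](Cl)[cH:11]1`: C3-C10 breaks and C2-O4 breaks. As drawn, from left to right, this step is a retro-Diels-Alder loss of carbon dioxide from the bicyclic adduct of a 2-pyrone and an alkyne. Worth noting for later: the product side has no new bond between atoms that were apart in the adduct, and each bond there joins atoms already bonded on the left. The adduct is one molecule with C3 and C2 as its bridgeheads, linked by three bridges: C11 and C8; C5 and C7; and the lactone link of C10 and O4. C3 carries chlorine, C2 carries hydrogen, and C8 carries a tert-butyl group. C10 is a carbonyl carbon, bonded to C3 and to the ester oxygen O4, and O4 is bonded to C2. C11-C8 and C5-C7 are the drawn double bonds of the adduct. The right side has two molecules. One is carbon dioxide, made of C10, O4 and the carbonyl oxygen of the lactone; O4-C10 rises to a double bond. The other is meta-chloro-tert-butylbenzene, its benzene ring built from C8, C2, C7, C5, C3 and C11. The two levels differ in how the energy is computed, not in the structures: the geometries are those of B3LYP-D3(BJ)/def2-SVP; electronic energies in the gas phase are used throughout; reaction energies are differences between the separate, relaxed molecules of the two sides. From B3LYP-D3(BJ)/def2-SVP to B3LYP-D3(BJ)/def2-TZVP this step's reaction energy goes from -49.1 kcal/mol to -54.5 kcal/mol, a shift of -5.4 kcal/mol. Within the class, over 367 counted steps, the median shift is -5.2 kcal/mol and eight of ten fall between -6.1 kcal/mol and -4.8 kcal/mol; this step, one of those counted, lies inside that span. For a further step of this class, the reaction energy at B3LYP-D3(BJ)/def2-TZVP is estimated as the one at B3LYP-D3(BJ)/def2-SVP less 5.2 kcal/mol, usually to within 0.9 kcal/mol, that span's farthest reach from its median; such a margin covers the move from one level to the other and says nothing of the error left at the second. For this step the rule yields -49.1 kcal/mol less 5.2 kcal/mol, that is -54.3 kcal/mol; the value computed at B3LYP-D3(BJ)/def2-TZVP is -54.5 kcal/mol; the difference, 0.2 kcal/mol, is inside the margin.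

How often such an estimate holds was counted on some computed cases of the class; for further cases it may hold less often.

With the geometries unchanged, a better level, ωB97M-V/def2-TZVP, gives this step a reaction energy of -44.8 kcal/mol.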